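In `c1ccc([S@@:7]([CH2:5][CH:6]=[CH2:1])=[O:9])cc1>>c1ccc([S:7][O:9][CH2:1][CH:6]=[CH2:5])cc1` one bond has to be made, C1-O9, and one has to be broken, C5-S7. The step drawn here, read from left to right, is a [2,3]-sigmatropic rearrangement of an allylic sulfoxide or selenoxide (the Mislow-Evans type). The reactant, `[CH2:1]=[CH:6][CH2:5][S@@:7](=[O:9])c1ccccc1`, is allyl phenyl sulfoxide. Its sulfur, S7, carries three groups as drawn: the phenyl ring, the oxygen O9 through a double bond, and the allyl chain through C5. S7 is drawn with a defined configuration, and it is the one stereocentre of the molecule. The chain runs from the methylene carbon C5 to the methine carbon C6 and on to the methylene end C1, with the double bond between C6 and C1. Beyond their neighbours in the chain, these three carbons bear hydrogen alone, and O9 is bonded to S7 alone. No formal charge is drawn on any atom. O9 and C1 are linked in the reactant through S7, C5 and C6, so the new bond joins the two ends of that chain. At the saddle point the reacting atoms form a ring of five atoms. Three other bonds change order in the same step: C6-C5 rises to a double bond, C1-C6 drops to a single bond, and S7-O9 drops to a single bond. New in the product, `[CH2:5]=[CH:6][CH2:1][O:9][S:7]c1ccccc1`, is the linkage from S7 through O9 to C1: O9 now bears S7 and C1, S7 bears O9 and the phenyl ring with no stereocentre drawn, and C5 is the methylene end of the double bond. The geometries come from B3LYP-D3(BJ)/def2-SVP; the barriers, electronic energies in the gas phase, count from the reactant at its lowest located minimum. At B3LYP-D3(BJ)/def2-SVP this step's barrier is 11.6 kcal/mol, at ωB97M-V/def2-TZVP 24.0 kcal/mol: a move by +12.4 kcal/mol. The class's own record, 99 steps computed alike: a median move of +12.1 kcal/mol, eight of ten from +7.3 kcal/mol to +13.6 kcal/mol: this step lies inside that span. For a next step of this class computed alike: add the class's median to the barrier at B3LYP-D3(BJ)/def2-SVP and allow for 4.8 kcal/mol: in eight of ten or more of these steps the sum lay that near the barrier at ωB97M-V/def2-TZVP. For this step the sum is 23.7 kcal/mol and the barrier at ωB97M-V/def2-TZVP 24.0 kcal/mol: 0.3 kcal/mol apart, within the allowance; without the median added the miss is 12.4 kcal/mol; this step is itself among the 99 steps counted.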